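What barrier and what transition state belong to the step `[C-:5]#[O+:8].N/C=[C:2](\O)[NH:7]O>>N/C=[C:2](\O)[C:5](=[O:8])[NH:7]O`?

The forecaster saw the structures, the bonds that change, the level, the medium and what was asked, and it saw no number of the calculation. Partner A is `[C-:5]#[O+:8]`, which bears C5 and O8, and partner B is `N/C=[C:2](\O)[NH:7]O`, which bears C2 and N7. In the drawn product C5 carries O8, N7 and C2, so C5-C2 and N7-C5 form and N7-C2 breaks. The atoms C2, C5 and N7 are the ones joined by these bonds, so the transition state holds a ring of three atoms, and C5-O8 stands outside it. C2 bears a hydroxy group and is double-bonded to the carbon that carries the amino group, and N7 bears a hydroxy group.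

From these structures the forecaster reasoned that C2 should be nucleophilic enough to attack C5. The forecaster thought that N7 could migrate with its electrons to C5. The forecaster expected the barrier to exceed that of typical nucleophilic additions because making and breaking at C2 would be coupled. It expected partner A to be a poor partner with no metal to organise it. The forecaster pictured C5-C2 as advanced but incomplete at the saddle point. It expected N7-C2 to be noticeably stretched from a normal single bond. The forecaster concluded that both bonds should stand roughly halfway, and that the transition state should sit centrally between complex and product.

The calculation comes next, energies before geometry. For the energies, barriers are counted from the complex of the two partners; unless something else is named they are given in electronic energy, in the gas phase, at ωB97M-V/def2-TZVP//B3LYP-D3(BJ)/def2-SVP. Which orbitals face each other across the two partners? Partner B brings the HOMO of partner B at -4.6 eV at B3LYP-D3(BJ)/def2-SVP, and partner A brings the LUMO of partner A at -0.8 eV at B3LYP-D3(BJ)/def2-SVP. The gap from the HOMO of partner B to the LUMO of partner A at B3LYP-D3(BJ)/def2-SVP, 3.8 eV, is smaller than the gap from the HOMO of partner A to the LUMO of partner B at B3LYP-D3(BJ)/def2-SVP, 11.5 eV.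

A first figure for the climb is a barrier in electronic energy above the complex of the two partners at B3LYP-D3(BJ)/def2-SVP in the gas phase that comes to 60.7 kcal/mol. What does it cost to bend the two partners into their saddle-point shapes, and what do they return on meeting? The 12.5 kcal/mol of electronic energy to distort partner A, the 48.0 kcal/mol of electronic energy to distort partner B and the electronic interaction energy of -3.2 kcal/mol between them add up to the barrier of 57.3 kcal/mol in electronic energy above the separated molecules at B3LYP-D3(BJ)/def2-SVP in the gas phase. One caution: in a basis of this size each partner borrows the other's basis functions once the two are close, which lowers the complex and the transition state by a few kcal/mol against the separated molecules (basis-set superposition).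

Now the height of the step. Next comes a barrier in electronic energy above the complex of the two partners at M06-2X/def2-TZVP//B3LYP-D3(BJ)/def2-SVP in the gas phase that comes to 72.6 kcal/mol. Then comes a barrier in electronic energy above the complex of the two partners at ωB97M-V/def2-TZVP//B3LYP-D3(BJ)/def2-SVP in the gas phase that comes to 73.2 kcal/mol. The blind forecast of 40.0 kcal/mol for the barrier in electronic energy above the complex of the two partners at ωB97M-V/def2-TZVP//B3LYP-D3(BJ)/def2-SVP in the gas phase came out 33.2 kcal/mol too low. Beyond the saddle point lies the product minimum, with a reaction energy in electronic energy between the minima at the two ends of the path at ωB97M-V/def2-TZVP//B3LYP-D3(BJ)/def2-SVP in the gas phase that comes to -22.8 kcal/mol. The saddle point itself carries a single imaginary frequency of 533i cm-1, and along the path the bonds change in one stage.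

Geometry is the next question. For the new carbon-carbon bond the product end has a C5-C2 distance of 1.46 Å at the product end of the path, and the saddle point has a C5-C2 distance of 1.65 Å at the transition state. The forecast of 1.85 Å for C5-C2 came out 0.20 Å too long. The path opens with an N7-C2 distance of 1.43 Å at the reactant end of the path, and the saddle point has an N7-C2 distance of 1.75 Å at the transition state. The forecast of 1.95 Å for N7-C2 came out 0.20 Å too long. The remaining ring bond has an N7-C5 distance of 1.51 Å, and the path closes on an N7-C5 distance of 1.38 Å at the product end of the path. N7-C2 at the transition state, 1.75 Å, is longer than N7-C5, 1.51 Å.

For the bond orders, the bond orders are of Wiberg's kind, in the IAO basis, at B3LYP-D3(BJ)/def2-SVP. The saddle point has C5-C2 with a bond order of 0.68 at the transition state, N7-C5 with a bond order of 0.90 and N7-C2 with a bond order of 0.51. Outside the ring, the carbon-oxygen bond of partner A has C5-O8 with a bond order of 1.61.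

How far has each bond come? C5-C2 has covered 64% of the way to its product bond order. N7-C5 has covered 76% of the way to its product bond order, and N7-C2 has covered 50% of the way to its product bond order. Over the whole ring, on average the three forming and breaking bonds stand at 63% of their change in bond order, with a synchronicity of 0.89 at the transition state. The blind forecast that the transition state would be central does not hold: the saddle point is late.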